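What exactly changes in this molecule when it gives off carbon dioxide?

Start from the drawing, `CNC(=O)[C@H]1C[C@H:9]2[CH:1]=[C:7](C(=O)OC)[C@@H:4]1[O:3][C:5]2=O>>CNC(=O)[C@H]1C[CH:9]=[CH:1][C:7](C(=O)OC)=[CH:4]1.O=[C:5]=[O:3]`, and from what sits on its labelled atoms. C7 carries the methyl ester group, C5 carries a carbonyl oxygen as well as O3, and C1, C4 and C9 each carry one hydrogen. The ring carbon next to C4 bears the methylamide group, and the ring carbon next to C9 is a methylene. The step drawn here, read from left to right, is a retro-Diels-Alder loss of carbon dioxide from the bicyclic adduct of a 2-pyrone and an alkene.

Now take the left-hand molecule. Its skeleton is a six-membered carbon ring with one double bond and a two-atom bridge across it. The bridge links C4 to O3, O3 to C5 and C5 to C9, while the double bond lies between C1 and C7, with C1 bonded to C9 and C7 bonded to C4.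

The right-hand side holds two molecules. One is carbon dioxide, made of C5, O3 and the carbonyl oxygen. The other is a six-membered carbon ring with two double bonds, C9-C1 and C7-C4, linked through C1-C7.

Two bonds break, C9-C5 and C4-O3. No atoms that stand apart on the left are joined on the right: what is new lies in the order of existing bonds. C9-C1 rises to a double bond, and C7-C4 rises to a double bond. O3-C5 rises to a double bond as well, and C1-C7 drops to a single bond.

All energies are electronic energies in the gas phase; both levels are run on one set of geometries, from B3LYP-D3(BJ)/def2-SVP; reaction energies are differences between the separate, relaxed molecules of the two sides. From B3LYP/def2-SVP to B3LYP-D3(BJ)/def2-SVP this step's reaction energy goes from -7.9 kcal/mol to -1.1 kcal/mol: a shift of +6.8 kcal/mol. Among the 384 steps counted for this class, shifts run from +5.5 kcal/mol to +7.2 kcal/mol in eight cases of ten, with a median of +6.2 kcal/mol; this step is among those counted and lies inside that span. With a further step of this class in hand, the reaction energy at B3LYP-D3(BJ)/def2-SVP is estimated as the one at B3LYP/def2-SVP plus 6.2 kcal/mol; the margin is 1.0 kcal/mol (how far the span above reaches from its median); it is the shift's spread that the margin measures: how near either level comes to the true value is another matter. This step by the rule: -7.9 kcal/mol plus 6.2 kcal/mol comes to -1.7 kcal/mol, against -1.1 kcal/mol at B3LYP-D3(BJ)/def2-SVP, a gap of 0.6 kcal/mol, inside the margin.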